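What exactly changes when this triazine meets tert-butyl acrylate? Let us start from the groups at the reacting atoms in the drawing, `[cH:5]1[cH:1][n:4][n:3][cH:10][n:8]1.CC(C)(C)OC(=O)[CH:9]=[CH2:2]>>CC(C)(C)OC(=O)[C@@H:9]1[C@H:1]2[CH:5]=[N:8][C@H:10]([N:3]=[N:4]2)[CH2:2]1`. As drawn, from left to right, this step is a Diels-Alder reaction of an azine with an alkene or allene.

The molecule on the left is a triazine, a six-membered ring of three carbons and three nitrogens. Its reacting atoms are C1 and C10, which stand opposite each other in the ring and each carry one hydrogen. N3 and N4 are the two adjacent ring nitrogens, and N8 is the third. Its partner is tert-butyl acrylate. The alkene end C2 is a methylene group with two hydrogens. The other alkene carbon, C9, carries one hydrogen and the ester group, whose single-bonded oxygen holds the tert-butyl group.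

The right side is one bicyclic molecule. Two bonds form: C1-C9 joins the ester-bearing carbon to the triazine, and C10-C2 joins the methylene end to the opposite ring carbon. In the same step C9-C2 drops to a single bond. The ring bonds C1-N4, N3-C10, C5-C1 and C10-N8 each drop to a single bond as well. N4-N3 rises to a double bond, and so does C5-N8. No atom leaves either molecule, and no connection drawn on the left is lost. C1 and C10 are now the two bridgeheads, linked by three bridges of two atoms each: C5 and N8, N3 and N4, C9 and C2. C1, C9 and C10 are drawn as stereocentres with a defined configuration.

The level is B3LYP-D3(BJ)/def2-SVP in the gas phase, for geometries and harmonic frequencies too; throughout this class two molecules become one; each reaction energy is the difference between the separate, relaxed molecules of the two sides: what the product side has, less what the reactant side has. The correction of this step is +4.0 kcal/mol: its reaction energy is -15.8 kcal/mol in electronic energy and -11.8 kcal/mol with zero-point energy. Zero-point energy is what vibrations hold even at absolute zero; where two molecules join, part of their translation and rotation turns into new vibrations, which add to the product side's zero-point energy. Taking every class together, over 22,029 computed steps in which two molecules become one, none larger than 28 non-hydrogen atoms, the corrections centre on a median of +4.5 kcal/mol, with four in five between +3.4 kcal/mol and +5.6 kcal/mol; a step of an unknown class can go by this: add 4.5 kcal/mol to its electronic reaction energy, give or take 1.1 kcal/mol. That count is mostly of cycloadditions, though, and a whole class of any kind can lie outside its margin. Within the class, over 586 counted steps, the correction has its median at +4.1 kcal/mol; +3.6 kcal/mol to +4.6 kcal/mol holds four of five; the step told here stands inside that range. The class's rule gives a further step's reaction energy with zero-point energy as its electronic reaction energy plus 4.1 kcal/mol, give or take 0.5 kcal/mol (how far that range reaches from its median); both margins are on the correction between the two kinds of energy, neither on the level's own error. For this step the count of molecules alone leads to -11.3 kcal/mol, the calculation to -11.8 kcal/mol: a gap of 0.5 kcal/mol, inside the count's margin of 1.1 kcal/mol. By the class's rule the estimate is -15.8 kcal/mol plus 4.1 kcal/mol, or -11.7 kcal/mol: a gap of 0.1 kcal/mol to the computed -11.8 kcal/mol, inside that rule's margin of 0.5 kcal/mol; here the class's rule comes nearer.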